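`COc1ccc([NH2+:8][BH3-:5])cc1.O=[C:2]=[O:3]`

Two bonds have to be made, H8-O3 and H5-C2, and two have to be broken, H8-N8 and B5-H5, in `COc1ccc([NH2+:8][BH3-:5])cc1.O=[C:2]=[O:3]>>COc1ccc([NH:8][BH2:5])cc1.O=[CH:2][OH:3]`. The step drawn here, read from left to right, is a transfer of two hydrogens from an amine borane to carbon dioxide. In the amine borane, N8 carries the aryl ring with its methoxy group, the boron atom B5, H8 and one further hydrogen, and B5 carries H5 and two further hydrogens. In carbon dioxide, C2 stands between two oxygen atoms, one of them O3. H8 has to pass from N8 to O3, and H5 from B5 to C2. B5 stays bonded to N8, and C2 stays bonded to O3. On the right of the arrow, O3 carries the former H8 and C2 carries the former H5.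

Two remarks on the numbers come here. The bond orders are of Wiberg's kind, in the IAO basis. What follows is electronic energy at B3LYP-D3(BJ)/def2-SVP in the gas phase wherever nothing else is named, with each barrier counted from the complex of the two partners.

Look at H8 on N8 and H5 on B5, and at the distances from these two hydrogens to O3 and C2. At 1% of the stretch of the path in which the bonds change the electronic energy at B3LYP-D3(BJ)/def2-SVP in the gas phase is 7.7 kcal/mol above the complex of the two partners, with H8-O3 at 1.76 Å (bond order 0.06), H5-C2 at 2.00 Å (0.05), H8-N8 at 1.02 Å (0.82), B5-H5 at 1.22 Å (0.92).

The path has a single stage. Where on it does the transition state lie? The transition state lies at 44% of the stretch of the path in which the bonds change.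

How high does the path go at that point? The calculation finds a barrier of 21.3 kcal/mol in electronic energy above the complex of the two partners at B3LYP-D3(BJ)/def2-SVP in the gas phase. Beside it stands a barrier of 26.9 kcal/mol in electronic energy above the complex of the two partners at ωB97M-V/def2-TZVP//B3LYP-D3(BJ)/def2-SVP in the gas phase.

Now to the two bonds at H8. Do H8-O3 and H8-N8 change together or one after the other? Along the path H8-O3 and H8-N8 change together.

At what point of the stretch do H8-O3 and H8-N8 each reach the middle of their change? H8-O3 reaches half of its change at 45% of the stretch of the path in which the bonds change, and H8-N8 reaches half of its change at 45% of that stretch. And the two bonds at H5, H5-C2 and B5-H5? H5-C2 reaches half of its change at 38% of that stretch, and B5-H5 reaches half of its change at 38% of that stretch.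

At the transition state, which has come further, H5-C2 or H8-N8? H5-C2 is further along than H8-N8 at the transition state. And B5-H5 set against H8-N8? At the transition state, B5-H5 is further along than H8-N8. And B5-H5 set against H5-C2? B5-H5 and H5-C2 are about equally far along at the transition state.

How far have the forming and breaking bonds come on the whole? The four forming and breaking bonds have made 55% of their change in bond order at the transition state, on average: by that measure (under 40% early, over 60% late) it is central; where it lies on the way, in per cent of the stretch, is another measure.

Now take H8 and H5 again, with the four bonds around them. At 44% of the stretch of the path in which the bonds change the electronic energy at B3LYP-D3(BJ)/def2-SVP in the gas phase is 21.3 kcal/mol above the complex of the two partners, with H8-O3 at 1.26 Å (bond order 0.39), H5-C2 at 1.25 Å (0.57), H8-N8 at 1.24 Å (0.48), B5-H5 at 1.50 Å (0.35). At 44% of that stretch the path is not yet at its end: the energy there lies 22.1 kcal/mol above the minimum at the product end of the path. The path as a whole has a reaction energy in electronic energy between the minima at the two ends of the path at B3LYP-D3(BJ)/def2-SVP in the gas phase that comes to -0.8 kcal/mol.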